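`C[C@@H:9]1[CH:6]=[C:4](C(F)(F)F)[CH2:8][C:7]1=[O:3]>>C/[CH:9]=[CH:6]/[C:4](C(F)(F)F)=[CH2:8].[C-:7]#[O+:3]`

`C[C@H:9]1[CH:6]=[C:4](C=O)[CH2:8][C:7]1=[O:3]>>C/[CH:9]=[CH:6]/[C:4](C=O)=[CH2:8].[C-:7]#[O+:3]`

Each of the two reactions drawn here, read from left to right, is a cheletropic loss of carbon monoxide from a cyclic ketone to a diene.

The single change between the two structures is the group on C4: a trifluoromethyl group in the trifluoromethyl member, a formyl group in the formyl member. Each reactant is a cyclic ketone with a five-membered ring that also holds one carbon-carbon double bond. In both members the carbonyl carbon C7 carries O3 and is bonded to C9 and C8. C9 bears a methyl group and a hydrogen, C8 is a methylene carbon, and C6, with one hydrogen, is double-bonded to C4. Two bonds break, C9-C7 and C8-C7, and no new bond joins atoms that were apart. C9-C6 rises to a double bond, C4-C8 rises to a double bond, C7-O3 rises to a triple bond, and C6-C4 drops to a single bond. The varied group sits on C4, an atom that keeps all three of its neighbours; C4 stands next to C8, one of the two carbons that lose their bond to C7, and two bonds away from C7 itself. The products are carbon monoxide, made of C7 and O3, and an open-chain diene with a methylene end at C8, the methyl group on C9 at the other end, and the varied group on an inner carbon.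

Each structure is the one optimised at B3LYP-D3(BJ)/def2-SVP, whatever the level of its energy; both members' barriers are counted from the reactant at its lowest located minimum; gaps of 1.0 kcal/mol or less are left uncalled; the numbers compared are electronic energies in the gas phase.

The barriers at M06-2X/def2-TZVP are 51.4 kcal/mol for the trifluoromethyl member and 50.3 kcal/mol for the formyl member: the formyl member has the lower barrier, by 1.1 kcal/mol.

At ωB97M-V/def2-TZVP the calculation gives 54.0 kcal/mol for the trifluoromethyl member and 52.9 kcal/mol for the formyl member; the formyl member's is the lower by 1.1 kcal/mol.

Going from M06-2X/def2-TZVP to ωB97M-V/def2-TZVP, the barrier of the trifluoromethyl member moves by +2.6 kcal/mol, that of the formyl member by +2.6 kcal/mol: taken as the formyl member's barrier less the trifluoromethyl member's, the gap is -1.1 kcal/mol before the change and after, the same to the tenth.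

Across 320 counted pairs of 264 reactions in this class, the sizes of the moves have these medians: 2.4 kcal/mol for a barrier, 0.2 kcal/mol for a gap; for eight of ten gaps the move is 0.4 kcal/mol or less; where the gap is called at M06-2X/def2-TZVP, in 144 pairs, the order holds at ωB97M-V/def2-TZVP in 123, turns in none and is too close to call in 21; this pair is one of those counted.

Where a further pair of the class comes in, what the gap is at M06-2X/def2-TZVP serves as the estimate at ωB97M-V/def2-TZVP, and eight of ten stay within 0.4 kcal/mol of that; against a gap's 0.2 kcal/mol, a barrier's own median move is 2.4 kcal/mol: twice as much or more; how true either level is lies outside these numbers.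

The gap of this pair moves by 0.0 kcal/mol, which lies within the 0.4 kcal/mol that covers eight cases of ten; the order of the two holds, with the formyl member the lower at M06-2X/def2-TZVP as at ωB97M-V/def2-TZVP.

How often such an estimate holds was counted on some computed cases of the class; for further cases it may hold less often.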